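`C/[N:1]=[CH:9]/[N:8]=[C:2](/C)[CH2:6]O`

In the drawn reactant, C2 carries a methyl group and the hydroxymethyl carbon C6, and C2 is double bonded to N8. N8 is joined by a single bond to C9, a carbon with one hydrogen, and C9 is double bonded to N1, which bears a methyl group of its own. The reaction is `C/[N:1]=[CH:9]/[N:8]=[C:2](/C)[CH2:6]O>>C[N:1]([CH:9]=[N+:8]=[C-:2]C)[CH2:6]O`. C6-C2 breaks and C6-N1 forms, so the hydroxymethyl carbon moves from one end of the chain to the other. C9-N1 drops to a single bond and C9-N8 rises to a double bond. The drawn product has N8 double bonded to both C9 and C2, with a positive charge on N8 and a negative charge on C2.

From these structures one would expect a shift of a saturated carbon along such a chain to have no low-energy closed-shell route. The hydroxyl group on C6 should give the loosening bond only weak help. The forecaster reasoned that the barrier would be set by the cleavage of C6-C2 plus the cost of building the separated charges. The forecaster judged the drawn product to lie well above the reactant, and it concluded that the transition state should resemble that product and come late. The forecaster expected C6-C2 to run ahead of C6-N1, because C6-C2 would have to stretch before C6 could reach N1. The forecaster pictured one continuous ascent and descent through a single saddle, since a free hydroxymethyl cation or radical pair would be no stable stop.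

Barriers are counted from the minimum at the reactant end of the path; unless something else is named they are given in electronic energy, in the gas phase, at B3LYP-D3(BJ)/def2-SVP. Charges are IAO charges and bond orders are Wiberg bond orders in the IAO basis. The atoms to look at on the climb are C6, C2 and N1. 50% into the stretch of the path in which the bonds change, the electronic energy at B3LYP-D3(BJ)/def2-SVP in the gas phase stands at 81.9 kcal/mol above the minimum at the reactant end of the path; C6-N1 is 2.28 Å long (bond order 0.19), C6-C2 is 2.48 Å long (0.52). Where does the transition state lie? The transition state comes at 66% of the stretch of the path in which the bonds change. As for its place on the path, the blind forecast that the transition state would be late does not hold: judged by how far the bond changes have come, the transition state is central. How high is the saddle point? The path reaches it with a barrier in electronic energy above the minimum at the reactant end of the path at B3LYP-D3(BJ)/def2-SVP in the gas phase that comes to 89.4 kcal/mol. Beside this stands a barrier in electronic energy above the minimum at the reactant end of the path at ωB97M-V/def2-TZVP//B3LYP-D3(BJ)/def2-SVP in the gas phase that comes to 96.7 kcal/mol. The blind forecast of 55.0 kcal/mol for the barrier in electronic energy above the minimum at the reactant end of the path at B3LYP-D3(BJ)/def2-SVP in the gas phase was 34.4 kcal/mol too low. Bond by bond, C6-C2 is further along than C6-N1 at the transition state. On the sequence of the two changes, the blind forecast that C6-C2 would change before C6-N1 along the path has the numbers leaning its way: they put C6-C2 ahead, though not by enough on every measure for a firm call. The forecast that the path would run in one stage holds: the path has a single stage.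

Beyond the saddle point, the atoms to look at are again C6, N1 and C2. 76% into the stretch of the path in which the bonds change, the electronic energy at B3LYP-D3(BJ)/def2-SVP in the gas phase stands at 86.3 kcal/mol above the minimum at the reactant end of the path; C6-N1 is 1.97 Å long (bond order 0.62), C6-C2 is 2.70 Å long (0.16). The point at 76% of that stretch is not the path's end: its energy stands 45.1 kcal/mol above the minimum at the product end of the path. The calculation gives a reaction energy in electronic energy between the minima at the two ends of the path at B3LYP-D3(BJ)/def2-SVP in the gas phase that comes to 41.2 kcal/mol.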